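In `COC(=O)C[C:3]#[N+:9][S-:1].CS(=O)(=O)[C:7]#[N:8]>>COC(=O)C[c:3]1[n:9][s:1][c:7](S(C)(=O)=O)[n:8]1` two bonds have to be made, C3-N8 and S1-C7, and none has to break outright. Each reactant brings a triple bond, C3-N9 in the one and N8-C7 in the other, and each of these ends up inside the product ring. That product is a five-membered ring holding one sulfur, two nitrogens and two carbons, with the sulfonyl group still attached to C7.

All four members use the same partner, `CS(=O)(=O)C#N`, and all four make the same two new bonds. What changes is the group on C3 of the other partner, read here in the order (methoxycarbonyl)methyl, methoxymethyl, 1,3-dioxolan-2-yl and propyl: `COC(=O)C[C:3]#[N+:9][S-:1]`, `COC[C:3]#[N+:9][S-:1]`, `[S-:1][N+:9]#[C:3]C1OCCO1` and `CCC[C:3]#[N+:9][S-:1]`. The change sits directly on a reacting carbon. In three members a methylene joins the rest of the group to C3: the methoxymethyl member has an oxygen on that methylene, the (methoxycarbonyl)methyl member has an ester carbon there, and the propyl member has a plain carbon chain with no oxygen anywhere. In the 1,3-dioxolan-2-yl member C3 is bonded to a ring carbon that carries two oxygens and one hydrogen.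

Does a change this close to C3 alter the height of the barrier? And which other quantity moves along with it?

For the energies, the level is ωB97M-V/def2-TZVP//B3LYP-D3(BJ)/def2-SVP in the gas phase, the energies are given in electronic energy and a barrier is counted from the separated molecules, unless something else is named. Start with the two groups that carry oxygen and are joined through a methylene: the barrier in electronic energy above the separated molecules at ωB97M-V/def2-TZVP//B3LYP-D3(BJ)/def2-SVP in the gas phase for the (methoxycarbonyl)methyl member, -2.6 kcal/mol, and that for the methoxymethyl member, -2.0 kcal/mol, are about the same. Now put the ring group beside the plain chain: the barrier in electronic energy above the separated molecules at ωB97M-V/def2-TZVP//B3LYP-D3(BJ)/def2-SVP in the gas phase for the 1,3-dioxolan-2-yl member, -2.8 kcal/mol, is lower than that for the propyl member, -1.6 kcal/mol. The spread comes out as a range of 1.2 kcal/mol between the lowest and the highest value of the barrier in electronic energy above the separated molecules at ωB97M-V/def2-TZVP//B3LYP-D3(BJ)/def2-SVP in the gas phase in the series. Beside it stands a range of 1.5 kcal/mol between the lowest and the highest value of the barrier in electronic energy above the separated molecules at B3LYP-D3(BJ)/def2-SVP in the gas phase in the series.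

Now the reaction energy of each member. In rising order of the reaction energy in electronic energy between the separate, relaxed molecules of the two sides at ωB97M-V/def2-TZVP//B3LYP-D3(BJ)/def2-SVP in the gas phase: the 1,3-dioxolan-2-yl member, -69.4 kcal/mol, and the (methoxycarbonyl)methyl member, -69.0 kcal/mol, about the same; the methoxymethyl member, -66.7 kcal/mol; the propyl member, -65.5 kcal/mol.

Next comes a distance. Where do the two ends stand at the saddle point? In rising order of the length of C3-N8 at the transition state: the (methoxycarbonyl)methyl member, 2.36 Å, and the methoxymethyl member, 2.36 Å, and the propyl member, 2.38 Å, about the same; the 1,3-dioxolan-2-yl member, 2.42 Å. At the sulfur end the calculation has an S1-C7 distance of 2.40 Å at the transition state of the (methoxycarbonyl)methyl member and an S1-C7 distance of 2.39 Å at the transition state of the methoxymethyl member. Then come an S1-C7 distance of 2.39 Å at the transition state of the 1,3-dioxolan-2-yl member and an S1-C7 distance of 2.41 Å at the transition state of the propyl member.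

A distance is one measure of progress and a bond order is another. The bond orders are of Wiberg's kind, in the IAO basis, at B3LYP-D3(BJ)/def2-SVP. What share of each new bond is there at the saddle point? C3-N8 has covered 11% of the way to its product bond order at the transition state of the 1,3-dioxolan-2-yl member, and S1-C7 has covered 23% of the way to its product bond order. Beside that, C3-N8 has covered 11% of the way to its product bond order at the transition state of the propyl member, and S1-C7 has covered 22% of the way to its product bond order. Seen along the whole path, the transition state is early in all four members.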